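`CC(=O)[N-:1]/[N+:4](C)=[N:2]/C.CO[CH:7]=[CH2:9]>>CO[C@H:7]1[N:2](C)[N:4](C)[N:1](C(C)=O)[CH2:9]1`

`CC(=O)[N-:1]/[N+:4](C)=[N:2]/C.C[CH:7]=[CH2:9]>>CC(=O)[N:1]1[N:4](C)[N:2](C)[C@H:7](C)[CH2:9]1`

One class holds both reactions shown: taken from left to right as drawn, either one is a 1,3-dipolar cycloaddition of an azimine to an alkene.

Same on the left of both: one azimine, a chain of three nitrogens with N4 in the middle. N1 carries an acetyl group and a formal minus charge, N4 a methyl group and a formal plus charge, and N2 a methyl group and a double bond to N4. Its partner is an alkene with the double bond C7-C9, and C9 is the methylene end.

So the methoxy member and the methyl member each have two molecules on the left-hand side. Each right-hand side is one molecule with a five-membered ring of three nitrogens and two carbons.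

Bond changes, the same in both: N2-C7 forms and N1-C9 forms, which closes the ring. N2-N4 drops to a single bond, C7-C9 drops to a single bond, and the formal charges on N1 and N4 are gone.

The one group that changes: the methoxy member has a methoxy group on C7, attached through its oxygen, and the methyl member has a methyl group there. In both it sits directly on an atom whose bonds change: on the left on the alkene carbon C7, on the right on C7 as a ring carbon bonded to N2 and C9.

Right-hand side less left-hand side, taken between the separate, relaxed molecules of the two sides: that is either member's reaction energy; lower means further towards the negative; at 1.0 kcal/mol or less apart, two reaction energies are too close to call; the reaction energies compared come from the single level B3LYP-D3(BJ)/def2-SVP, for the gas phase; the structures of reactants and products were optimised once, at B3LYP-D3(BJ)/def2-SVP, and their harmonic frequencies come from that level too; the conditions behind a free energy are an ideal gas at 1 atm for each molecule, and 298.15 K; two molecules end as one in both reactions: translation and rotation are given up for vibration, a loss of entropy that the free energy counts and the electronic energy does not.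

In electronic energy the reaction energy of the methoxy member is -45.5 kcal/mol and that of the methyl member -44.9 kcal/mol: a difference of 0.6 kcal/mol, too close to call.

For the reaction energy in free energy the calculation returns -27.7 kcal/mol for the methoxy member and -25.7 kcal/mol for the methyl member; the difference comes to 2.0 kcal/mol, and the lower value belongs to the methoxy member.

On paper, the methyl member's reaction forwards and the methoxy member's backwards add up to an exchange, whose energy is the methyl member's reaction energy less the methoxy member's.

From electronic energy to free energy, +17.8 kcal/mol is the shift of the methoxy member's reaction energy and +19.2 kcal/mol that of the methyl member's; the difference was +0.6 kcal/mol and becomes +2.0 kcal/mol: a change of 1.4 kcal/mol.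

The count for this class covers 289 pairs built from 214 reactions: this change of the kind of energy shifts a reaction energy by 19.2 kcal/mol and the difference within a pair by 0.6 kcal/mol, median sizes; in eight pairs out of ten the difference changes by at most 1.0 kcal/mol; 224 pairs can be ranked in electronic energy, and in free energy the ranking is unchanged in 208, reversed in none and lost, as too close, in 16; this pair was itself counted.

If the pair is a new one of this class, carry the difference in electronic energy over unchanged; eight times out of ten the difference in free energy lies within 1.0 kcal/mol of that; of the 224 ranked pairs the ranking survives in 208; single reaction energies are shifted at least twice as much, 19.2 kcal/mol against 0.6 kcal/mol in the median; what is measured is the change of the kind of energy, not the error of the harmonic treatment.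

Carried over unchanged, this pair's difference would be off by 1.4 kcal/mol, outside the 1.0 kcal/mol allowed; no ranking can be given in electronic energy; in free energy the methoxy member is the lower.

How often such an estimate holds was counted on some computed cases of the class; for further cases it may hold less often.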